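`C[C:2](C)([S@+:8](c1ccncc1)[CH2-:3])[CH3:4]`

Notes to self: one saddle point, several barriers. As drawn, S8 carries three groups: a tert-butyl group through C2, a pyridine ring through the ring carbon opposite the nitrogen, and the methylene carbon C3. S8 has the formal positive charge and C3 the formal negative charge. C4 is one of the three methyl carbons on C2, and H4 sits on C4. The step as drawn: `C[C:2](C)([S@+:8](c1ccncc1)[CH2-:3])[CH3:4]>>c1cc([S:8][CH3:3])ccn1.C[C:2](C)=[CH2:4]`. As drawn, from left to right, this step is an alpha',beta elimination of a free sulfonium ylide over five centres, the ylide carbon taking the beta hydrogen, giving an alkene and a sulfide. Reading the two sides against each other, H4-C3 forms, H4-C4 breaks and C2-S8 breaks, while C4-C2 rises to a double bond. How high is the saddle point of this step? How much does that height depend on the kind of energy quoted? What do other levels give on the same geometries?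

To put a number on it, one convention: unless something else is named, barriers are counted from the reactant at its lowest located minimum and given in electronic energy, in the gas phase, at ωB97M-V/def2-TZVP//B3LYP-D3(BJ)/def2-SVP. Computed this way, the step has a barrier that comes to 19.6 kcal/mol above the reactant at its lowest located minimum, in electronic energy at ωB97M-V/def2-TZVP//B3LYP-D3(BJ)/def2-SVP in the gas phase.

Now the kinds of energy, one at a time. Zero-point energy comes in with a barrier that comes to 17.5 kcal/mol above the reactant at its lowest located minimum, in electronic energy with zero-point energy at ωB97M-V/def2-TZVP//B3LYP-D3(BJ)/def2-SVP in the gas phase. For enthalpy, the calculation has a barrier that comes to 17.2 kcal/mol above the reactant at its lowest located minimum, in enthalpy at ωB97M-V/def2-TZVP//B3LYP-D3(BJ)/def2-SVP in the gas phase. Free energy is next, with a barrier that comes to 17.4 kcal/mol above the reactant at its lowest located minimum, in free energy (harmonic, 1 atm) at ωB97M-V/def2-TZVP//B3LYP-D3(BJ)/def2-SVP in the gas phase. The other standard state leaves a barrier that comes to 17.4 kcal/mol above the reactant at its lowest located minimum, in free energy (harmonic, 1 M) at ωB97M-V/def2-TZVP//B3LYP-D3(BJ)/def2-SVP in the gas phase. The treatment of low modes after Grimme gives each vibration an entropy between that of a harmonic oscillator and that of a free rotor, closer to the rotor the softer the vibration, while zero-point energy and enthalpy stay harmonic. With that treatment the step shows a barrier that comes to 17.6 kcal/mol above the reactant at its lowest located minimum, in free energy (low modes after Grimme, 1 atm) at ωB97M-V/def2-TZVP//B3LYP-D3(BJ)/def2-SVP in the gas phase. Its counterpart on the other standard state is a barrier that comes to 17.6 kcal/mol above the reactant at its lowest located minimum, in free energy (low modes after Grimme, 1 M) at ωB97M-V/def2-TZVP//B3LYP-D3(BJ)/def2-SVP in the gas phase.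

Now the same geometries under other levels. Keeping the structures of the saddle point and of the minima on both sides as B3LYP-D3(BJ)/def2-SVP gave them, the barrier in electronic energy above the reactant at its lowest located minimum in the gas phase is 8.8 kcal/mol at B3LYP-D3(BJ)/def2-SVP, 10.3 kcal/mol at B3LYP-D3(BJ)/6-31G(d), 12.2 kcal/mol at B3LYP-D3(BJ)/def2-TZVP and 19.6 kcal/mol at ωB97M-V/def2-TZVP. Taking the level of the geometries as the reference, going from B3LYP-D3(BJ)/def2-SVP to B3LYP-D3(BJ)/6-31G(d)//B3LYP-D3(BJ)/def2-SVP, in electronic energy in the gas phase, raises the barrier, counted from the reactant at its lowest located minimum, by 1.5 kcal/mol. Likewise, going from B3LYP-D3(BJ)/def2-SVP to B3LYP-D3(BJ)/def2-TZVP//B3LYP-D3(BJ)/def2-SVP, in electronic energy in the gas phase, raises the barrier, counted from the reactant at its lowest located minimum, by 3.4 kcal/mol.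

Where does the step lead? The step ends with a reaction energy that comes to -37.3 kcal/mol between the minima at the two ends of the path, in electronic energy at ωB97M-V/def2-TZVP//B3LYP-D3(BJ)/def2-SVP in the gas phase. The same step shows a reaction energy that comes to -41.8 kcal/mol between the minima at the two ends of the path, in electronic energy at B3LYP-D3(BJ)/def2-SVP in the gas phase.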